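`COC[C:5]1=[C:8](C)[C@H:3]2[N:4]=[N:1][C@:7]1(C)[N:11]=[N:10]2>>COC[c:5]1[c:7](C)[n:1][n:4][cH:3][c:8]1C.[N:10]#[N:11]`

`CC[C:5]1=[C:8](C)[C@H:3]2[N:4]=[N:1][C@:7]1(C)[N:11]=[N:10]2>>CC[c:5]1[c:7](C)[n:1][n:4][cH:3][c:8]1C.[N:10]#[N:11]`

The two reactions shown share their class: either one, taken from left to right as drawn, is a retro-Diels-Alder loss of dinitrogen from the bicyclic adduct of an azine and an alkyne.

Both the methoxymethyl member and the ethyl member start from one kind of cage: two bridgehead carbons, C3 with its hydrogen and C7 with a methyl, are joined by three two-atom bridges, C8 and C5, N4 and N1, N10 and N11, each bridge drawn with a double bond. The left-hand side of each reaction is that one molecule. The right-hand side is two molecules: a six-membered ring of C5, C7, N1, N4, C3 and C8, with its two nitrogens neighbours, and dinitrogen, made of N10 and N11. Two bonds break: C7-N11 and N10-C3. No bond forms between atoms that are unbonded on the left. N11-N10 is double on the left and triple on the right. The ring's single bonds C7-N1, C3-N4, C3-C8 and C7-C5 gain double-bond character, and the double bonds N4-N1 and C5-C8 become ring bonds of that same kind. One group differs: a methoxymethyl group in one member, an ethyl group in the other. On the left it stands on C5, an alkene carbon bonded to C7, which is an atom with a breaking bond. On the right it stands on the ring carbon C5, between C7 and C8.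

Both reaction energies are defined alike: the difference between the separate, relaxed molecules of the two sides, with the left-hand side subtracted; the same structures, optimised at B3LYP-D3(BJ)/def2-SVP, are used for both kinds of energy, and the harmonic frequencies come from that level; the four reaction energies are computed at B3LYP-D3(BJ)/def2-SVP for the gas phase; two reaction energies within 1.0 kcal/mol of each other are too close to call; otherwise the more negative one is named as the lower; a molecule's zero-point-corrected energy takes in, beside the electronic energy, the energy that its harmonic vibrations keep at absolute zero.

The methoxymethyl member's reaction energy in electronic energy amounts to -57.2 kcal/mol, the ethyl member's to -59.0 kcal/mol; the two differ by 1.8 kcal/mol, with the ethyl member the lower.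

In the zero-point-corrected energy the reaction energy of the methoxymethyl member is -59.6 kcal/mol and that of the ethyl member -61.2 kcal/mol: a difference of 1.6 kcal/mol, and the ethyl member lies lower.

The difference, the ethyl member's reaction energy less the methoxymethyl member's, is what a formal exchange would cost or give: the ethyl member's reaction forwards together with the methoxymethyl member's backwards.

As the kind of energy changes, the methoxymethyl member's reaction energy shifts by -2.4 kcal/mol, the ethyl member's by -2.2 kcal/mol; the difference was -1.8 kcal/mol and becomes -1.6 kcal/mol: a change of 0.2 kcal/mol.

From 35 reactions of this class 48 pairs were formed and counted: a reaction energy shifts by 2.4 kcal/mol in the median, a difference by 0.1 kcal/mol (sizes only); eight in ten differences change by 0.2 kcal/mol at most; for the 26 pairs that can be ranked in electronic energy, the ranking in the zero-point-corrected energy is the same in 25, reversed in none and too close to call in 1; this pair is part of that count.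

For a pair of the class that was not counted, the difference in electronic energy serves as the estimate in the zero-point-corrected energy, to within 0.2 kcal/mol eight times out of ten; of the 26 ranked pairs the ranking survives in 25; single reaction energies are shifted at least twice as much, 2.4 kcal/mol against 0.1 kcal/mol in the median; whether the harmonic treatment is right in itself, these counts do not say.

For this pair the rule is off by 0.2 kcal/mol, a miss within the 0.2 kcal/mol that covers eight pairs in ten; and the ethyl member keeps the lower reaction energy from electronic energy to the zero-point-corrected energy.

How often such an estimate holds was counted on some computed cases of the class; for further cases it may hold less often.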